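Let me start with what is drawn. One partner is `C1CC(/[CH:7]=[S+:2]/[O-:6])C1`. C7 carries a cyclobutyl ring and one hydrogen, and it is double-bonded to S2. S2 carries a formal plus charge and is bonded to O6, which carries a formal minus charge. C7 and O6 are the two ends of that row of three atoms. The other partner is `C[C:1]#[C:9]Br`. C1 carries a methyl group. C9 carries the bromine. C1-C9 is the triple bond between them.

Now I ask what must happen. C7 and O6 each have to bond to one alkyne carbon, and the two alkyne carbons differ. That gives me a fork with two branches. On one branch C7-C1 forms and O6-C9 forms. C9 bears the bromine and lands on oxygen, so I call this the bromo-bearing carbon at oxygen path. It leads to `C[C:1]1=[C:9](Br)[O:6][S:2][C@@H:7]1C1CCC1`. On the other branch C7-C9 forms and O6-C1 forms. C9 lands on carbon here, so this is the bromo-bearing carbon at carbon path. It leads to `C[C:1]1=[C:9](Br)[C@H:7](C2CCC2)[S:2][O:6]1`. Each product has a ring of five atoms: C7, S2, O6 and the two alkyne carbons. On both branches C7-S2 drops to a single bond and C1-C9 drops to a double bond. The atoms are the same. The pairing is what differs.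

Which pairing? I make no guess of my own here. I have a blind forecast to weigh, made from the structures alone.

The forecaster pictured C7 as the soft end of the dipole and O6 as the hard end. The forecaster thought that C7 would steer the choice of alkyne carbon, and that O6 would simply close the ring at the other one. The forecaster reasoned that the methyl group on C1 would feed density into the triple bond and make C1 the poorer acceptor. The forecaster argued that the bromine on C9 would pull density inductively, and that C9 would be the better acceptor for a soft carbon. The forecaster thought that hard O6 would suit the methyl-bearing C1 better than a carbon with a large bromine. The cyclobutyl group on C7 should feel the bromine on C9 on that branch, and that should lean toward the other path. The forecaster judged that the electronic preference would outweigh this, and that the two effects would leave a margin it put a figure on. The forecaster expected that the bromo-bearing carbon at carbon path would have the lower barrier.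

The level is ωB97M-V/def2-TZVP//B3LYP-D3(BJ)/def2-SVP in the gas phase and the energies are given in electronic energy, unless something else is named; a barrier is counted from the separated molecules. The blind forecast that the bromo-bearing carbon at carbon path would have the lower barrier holds: the barrier in electronic energy above the separated molecules at ωB97M-V/def2-TZVP//B3LYP-D3(BJ)/def2-SVP in the gas phase on the bromo-bearing carbon at carbon path, 20.4 kcal/mol, is lower than that on the bromo-bearing carbon at oxygen path, 24.4 kcal/mol. As for the size of the separation, the blind forecast of 2.0 kcal/mol for the gap by which the bromo-bearing carbon at carbon path would lie below the other, both barriers taken in electronic energy above the separated molecules at ωB97M-V/def2-TZVP//B3LYP-D3(BJ)/def2-SVP in the gas phase, came out 2.0 kcal/mol too small, which counts as a hit.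

Now I walk to the saddle points. In each one the reacting atoms form a ring of five atoms. With O6 heading for C9, the optimised structure has C7-C1 at 2.30 Å and O6-C9 at 2.16 Å at the transition state of the bromo-bearing carbon at oxygen path. With O6 heading for C1, the optimised structure has C7-C9 at 2.28 Å and O6-C1 at 2.21 Å at the transition state of the bromo-bearing carbon at carbon path.

Time to commit on the fork. The bromo-bearing carbon at carbon path is favoured over the bromo-bearing carbon at oxygen path, of the paths computed. I write the separation down once more as a plain figure: the barrier in electronic energy above the separated molecules at ωB97M-V/def2-TZVP//B3LYP-D3(BJ)/def2-SVP in the gas phase of the bromo-bearing carbon at carbon path lies 4.0 kcal/mol below that of the bromo-bearing carbon at oxygen path.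

How far have the bonds come at these saddle points? The bond orders are of Wiberg's kind, in the IAO basis, at B3LYP-D3(BJ)/def2-SVP. I read the position on the path next. The transition state is early in both paths. Then the balance between the bonds. The two paths are about the same in the mean share of their change in bond order that the two forming bonds have made and the synchronicity, all at the transition state.

What differs, then? The products still need a look. The reaction energy in electronic energy between the separate, relaxed molecules of the two sides at ωB97M-V/def2-TZVP//B3LYP-D3(BJ)/def2-SVP in the gas phase on the bromo-bearing carbon at oxygen path, -55.5 kcal/mol, is higher than that on the bromo-bearing carbon at carbon path, -59.3 kcal/mol. One more pair of barriers remains. The barrier in electronic energy above the separated molecules at B3LYP-D3(BJ)/def2-SVP in the gas phase on the bromo-bearing carbon at oxygen path, 14.3 kcal/mol, is higher than that on the bromo-bearing carbon at carbon path, 9.9 kcal/mol.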